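In `N#CC[Se:6]CC#N.Clc1ccc([C:7](=[O:3])[O:5][OH:1])cc1>>N#CC[Se:6](CC#N)=[O:1].Clc1ccc([C:7]([OH:3])=[O:5])cc1`, Se6-O1 and H1-O3 are the bonds to be made, and O1-H1 and O1-O5 are the bonds to be broken. As drawn, from left to right, this step is an oxidation of a selenide to the selenoxide by a peracid. Read off the drawing, O1 starts as the hydroxyl oxygen of `[O:3]=[C:7]([O:5][OH:1])c1ccc(Cl)cc1`, joined to O5 and to H1, and ends as the oxygen on Se6 in `N#CC[Se:6](=[O:1])CC#N`. H1 ends on O3, which is drawn as the carbonyl oxygen of the peracid. At C7, O5-C7 rises to a double bond and C7-O3 drops to a single bond, which leaves `O=C(O)c1ccc(Cl)cc1`.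

How high does the saddle point of this change lie above the two separated molecules? Which number is meant when its barrier is quoted? How far does that number move when the kind of energy changes, and how far when the level of theory changes on the same geometries?

Unless something else is named, barriers are counted from the separated molecules and given in electronic energy, in the gas phase, at ωB97M-V/def2-TZVP//B3LYP-D3(BJ)/def2-SVP. The saddle point comes out with a barrier of 19.5 kcal/mol in electronic energy above the separated molecules at ωB97M-V/def2-TZVP//B3LYP-D3(BJ)/def2-SVP in the gas phase.

Zero-point energy is the first term to bring in. The saddle point then carries a barrier of 18.6 kcal/mol in electronic energy with zero-point energy above the separated molecules at ωB97M-V/def2-TZVP//B3LYP-D3(BJ)/def2-SVP in the gas phase. Going from electronic energy to electronic energy with zero-point energy at B3LYP-D3(BJ)/def2-SVP in the gas phase moves the barrier, counted from the separated molecules, by 0.9 kcal/mol: the two values count as about the same. Enthalpy is the next kind of energy, and the calculation gives a barrier of 18.9 kcal/mol in enthalpy above the separated molecules at ωB97M-V/def2-TZVP//B3LYP-D3(BJ)/def2-SVP in the gas phase. Going from electronic energy to enthalpy at B3LYP-D3(BJ)/def2-SVP in the gas phase moves the barrier, counted from the separated molecules, by 0.6 kcal/mol: the two values count as about the same.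

Free energy comes next, and it opens further choices. With harmonic vibrations, the saddle point stands at a barrier of 29.0 kcal/mol in free energy (harmonic, 1 atm) above the separated molecules at ωB97M-V/def2-TZVP//B3LYP-D3(BJ)/def2-SVP in the gas phase. Going from electronic energy to free energy (harmonic, 1 atm) at B3LYP-D3(BJ)/def2-SVP in the gas phase raises the barrier, counted from the separated molecules, by 9.5 kcal/mol. The treatment of low modes after Grimme gives each vibration an entropy between that of a harmonic oscillator and that of a free rotor, closer to the rotor the softer the vibration, while zero-point energy and enthalpy stay harmonic. With this treatment the saddle point carries a barrier of 31.4 kcal/mol in free energy (low modes after Grimme, 1 atm) above the separated molecules at ωB97M-V/def2-TZVP//B3LYP-D3(BJ)/def2-SVP in the gas phase. Going from electronic energy to free energy (low modes after Grimme, 1 atm) at B3LYP-D3(BJ)/def2-SVP in the gas phase raises the barrier, counted from the separated molecules, by 11.9 kcal/mol.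

The last choice is the standard state, and both treatments of the vibrations pass through it. The harmonic treatment now yields a barrier of 27.1 kcal/mol in free energy (harmonic, 1 M) above the separated molecules at ωB97M-V/def2-TZVP//B3LYP-D3(BJ)/def2-SVP in the gas phase. Going from electronic energy to free energy (harmonic, 1 M) at B3LYP-D3(BJ)/def2-SVP in the gas phase raises the barrier, counted from the separated molecules, by 7.6 kcal/mol. The treatment after Grimme yields a barrier of 29.5 kcal/mol in free energy (low modes after Grimme, 1 M) above the separated molecules at ωB97M-V/def2-TZVP//B3LYP-D3(BJ)/def2-SVP in the gas phase. Going from electronic energy to free energy (low modes after Grimme, 1 M) at B3LYP-D3(BJ)/def2-SVP in the gas phase raises the barrier, counted from the separated molecules, by 10.0 kcal/mol.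

The kind of energy now stays fixed, and the question turns to the level of theory. Keeping the structures of the saddle point and of the minima on both sides as B3LYP-D3(BJ)/def2-SVP gave them, the barrier in electronic energy above the separated molecules in the gas phase is 8.0 kcal/mol at B3LYP-D3(BJ)/def2-SVP, 19.0 kcal/mol at ωB97X-D/def2-SVP, 18.9 kcal/mol at ωB97X-D/def2-TZVP and 19.5 kcal/mol at ωB97M-V/def2-TZVP. Going from B3LYP-D3(BJ)/def2-SVP to ωB97X-D/def2-SVP//B3LYP-D3(BJ)/def2-SVP, in electronic energy in the gas phase, raises the barrier, counted from the separated molecules, by 11.0 kcal/mol. Going from B3LYP-D3(BJ)/def2-SVP to ωB97X-D/def2-TZVP//B3LYP-D3(BJ)/def2-SVP, in electronic energy in the gas phase, raises the barrier, counted from the separated molecules, by 10.9 kcal/mol.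

The step itself ends in the two products. The path shows a -41.0 kcal/mol reaction energy in electronic energy between the minima at the two ends of the path at B3LYP-D3(BJ)/def2-SVP in the gas phase. It also shows a -41.4 kcal/mol reaction energy in electronic energy between the minima at the two ends of the path at ωB97M-V/def2-TZVP//B3LYP-D3(BJ)/def2-SVP in the gas phase.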